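Question: in the step `c12ccc(c(c1[nH]c(-c1[c:9]c(c(C(O)=O)cc1)OC[CH:4]=[CH2:1])c2)F)-c1ccc(cc1)CCCC>>c1(C(O)=O)c2OC[C@@H:4]([CH2:1])[c:9]2c(cc1)-c1cc2ccc(c(c2[nH]1)F)-c1ccc(CCCC)cc1`, which bonds change, what does the transition state look like, and what is the barrier?

C4-C9 forms and C1-C4 falls to a single bond; no bond is drawn as breaking. In the reactant, C9 is the ring carbon that carries the unpaired electron. Its two ring neighbours are the carbon bearing the allyl ether oxygen and the carbon bearing the indole. The carboxylic acid group sits on the ring carbon next to the one bearing that oxygen. C4 is the inner carbon of the allyl double bond, and C1 is its terminal methylene. In the product C4 is bonded to C9, so a ring closes through the ether oxygen, and C1 is a methylene radical outside that ring. The drawing shows a five-membered ring closure by an aryl radical on an allyl group.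

How far apart are C4 and C9 in the transition structure, and what has become of the allyl double bond there? That double bond measures C1-C4 at 1.32 Å at the path's start. The calculation shows C4-C9 of length 2.32 Å at the transition state, beside C1-C4 at 1.34 Å at the transition state. The two bonds then measure C4-C9 at 1.53 Å at the product end and C1-C4 at 1.49 Å at the product end.

How high is the barrier to this closure? The neural network potential OrbMol v2 supplied both energies and geometries. For the energies, the scale is gas-phase free energy (low modes after Grimme, at 298 K and 1 atm), from the minimum on the reactant side. The computation returns a barrier of 3.5 kcal/mol. And where does the step finish in energy? The closure comes with a reaction energy of -32.4 kcal/mol from the first minimum to the last. The path began from a single initial conformer. The potential approximates ωB97M-V/def2-TZVPD.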